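In `CC(=O)[C:6]#[N+:7][S-:5].CC[C:4](C1CC1)=[O:3]>>CC[C@@:4]1(C2CC2)[S:5][N:7]=[C:6](C(C)=O)[O:3]1` the bonds to be made are C6-O3 and S5-C4, and the bonds that lose order are C6-N7 and O3-C4. As drawn, from left to right, this step is a 1,3-dipolar cycloaddition of a nitrile sulfide to a carbonyl group. The nitrile sulfide is a chain of three reacting atoms: C6 is triply bonded to N7, N7 carries a formal positive charge, and S5, the terminal atom, carries a formal negative charge. C6 also bears an acetyl group, whose own carbonyl group takes no part in the bond changes as drawn. The second molecule is a ketone. Its carbonyl carbon, C4, is doubly bonded to O3 and bears an ethyl group and a cyclopropyl group, and the three-membered ring of that cyclopropyl group stays intact as drawn. The two ends of the chain add across the carbonyl group of the ketone: C6 bonds to O3, and S5 bonds to C4. The product carries no formal charges and holds a new five-membered ring of one oxygen, one sulfur, one nitrogen and two carbons. In this ring C6-N7 is a double bond, and O3-C4 drops to a single bond. C6 now bears O3 and the acetyl group, while C4 is a stereocentre bearing O3, S5, the ethyl group and the cyclopropyl group, drawn as one enantiomer. Both barriers are electronic energies in the gas phase, counted from the separated molecules, on geometries from B3LYP-D3(BJ)/def2-SVP. From B3LYP/def2-SVP to B3LYP-D3(BJ)/def2-SVP this step's barrier goes from 13.4 kcal/mol to 4.3 kcal/mol: by -9.1 kcal/mol. Among the 35 steps of its class computed alike the median move is -7.5 kcal/mol; between -9.1 kcal/mol and -5.8 kcal/mol lie eight of ten: this step lies at the lower edge of that span. For a next step of this class computed alike: add the class's median to the barrier at B3LYP/def2-SVP and allow for 1.7 kcal/mol: in eight of ten or more of these steps the sum lay that near the barrier at B3LYP-D3(BJ)/def2-SVP. For this step too the sum came within the allowance: 5.9 kcal/mol, 1.6 kcal/mol from its barrier at B3LYP-D3(BJ)/def2-SVP; with nothing added the two barriers lie 9.1 kcal/mol apart; this step is itself among the 35 steps counted.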